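For the step `CC(=O)[N-:8][N+:6](C)=[CH2:2].COC(=O)O[CH:3]=[CH2:9]>>COC(=O)O[C@H:3]1[CH2:2][N:6](C)[N:8](C(C)=O)[CH2:9]1`, which bonds change between which atoms, and what barrier does the calculation give for it? As drawn, from left to right, this step is a 1,3-dipolar cycloaddition of an azomethine imine to an alkene.

Two bonds have to be made: C2-C3 and N8-C9. No bond is lost in this step. C2-N6 drops to a single bond, and C3-C9 drops to a single bond.

The azomethine imine `[CH2:2]=[N+:6](C)[N-:8]C(C)=O` supplies C2, N6 and N8, a chain of three atoms. C2 is a methylene end, doubly bonded to N6. N6 carries a formal positive charge and a methyl group, and it is joined to N8. N8 carries a formal negative charge and an acetyl group, bonded to it through the carbonyl carbon. The alkene `[CH2:9]=[CH:3]OC(=O)OC` supplies C3 and C9. C9 is an unsubstituted methylene end. C3 bears one hydrogen and the oxygen of a methyl carbonate group. That oxygen links C3 to the carbonyl carbon of the carbonate, whose other single-bonded oxygen carries the methyl group. The new bonds join the two ends of the chain to the two ends of the alkene: C2 meets C3, the carbon with the carbonate oxygen, and N8 meets C9, the methylene end.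

The product `COC(=O)O[C@H:3]1[CH2:2][N:6](C)[N:8](C(C)=O)[CH2:9]1` holds a new five-membered ring of three carbons and two adjacent nitrogens, and both formal charges are gone. N6 keeps its methyl group and N8 its acetyl group. C3, a stereocentre as drawn, keeps its hydrogen and the methyl carbonate group.

The geometries come from B3LYP-D3(BJ)/def2-SVP; the barriers, electronic energies in the gas phase, count from the separated molecules. This step's barrier is 12.3 kcal/mol at M06-2X/def2-TZVP and 11.9 kcal/mol at ωB97M-V/def2-TZVP: it moves by -0.4 kcal/mol. Its class, 95 steps computed alike, has a median of -0.2 kcal/mol for that change, with eight of ten from -0.7 kcal/mol to +0.1 kcal/mol: this step lies inside that span. Between M06-2X/def2-TZVP and ωB97M-V/def2-TZVP the class's median move is small, -0.2 kcal/mol: on a next step of this class computed alike it is the allowance that counts: 0.5 kcal/mol around the barrier at M06-2X/def2-TZVP with the median added, as in eight of ten or more of these steps. For this step the sum is 12.1 kcal/mol and the barrier at ωB97M-V/def2-TZVP 11.9 kcal/mol: 0.2 kcal/mol apart, within the allowance.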